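Start with me at the reactant end of the path, where every bond is still as drawn. You have two molecules. One is the silyl azide `C[Si](C)(C)[N:6]=[N+:1]=[N-:9]`, a chain of three nitrogens in which N6 carries the trimethylsilyl group, N1 sits in the middle with the formal positive charge, and N9 is the terminal atom with the formal negative charge. The other is `O=C[CH:2]=[CH2:5]`, in which C2 bears the aldehyde group and C5 is the methylene end of the double bond.

Now look at the product, `C[Si](C)(C)[N:6]1[N:1]=[N:9][CH2:5][C@@H:2]1C=O`. What has to happen? Two new bonds are needed: N6-C2 forms and N9-C5 forms. That joins N6, N1, N9, C5 and C2 into a ring of five atoms. The carbon pair C2-C5 drops to a single bond, and so does N6-N1. The silyl group stays on N6 and the aldehyde group stays on C2, which becomes a stereocentre.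

That leaves you with things the drawing cannot tell. Where on the path does the transition state lie? How high is the climb? How does the change of the bonds spread over the path? And how long are the two forming bonds at the places where we stop to look?

Two conventions, and then we walk. For all energies, the level is B3LYP-D3(BJ)/def2-SVP in the gas phase and the energies are given in electronic energy, unless something else is named; a barrier is counted from the complex of the two partners. For the rest, the bond orders are of Wiberg's kind, in the IAO basis and the charges are IAO charges.

Our opening stop is near the start of the stretch, and the thing to look at is the pair of contacts between the azide ends and the two alkene carbons: at 1% of the stretch of the path in which the bonds change the electronic energy at B3LYP-D3(BJ)/def2-SVP in the gas phase is 6.7 kcal/mol above the complex of the two partners, with N6-C2 at 2.56 Å (bond order 0.04), N9-C5 at 2.60 Å (0.06).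

What comes next? Keep your eye on the same two distances and ask where the top is. In the calculation, the transition state lies at 52% of the stretch of the path in which the bonds change. The reacting atoms form their ring of five there, with the aldehyde's carbonyl group s-trans to the reacting C2-C5 double bond. As a verdict on its position, judged by how far the bond changes have come, the transition state is central. And how is the change distributed? Along the path the bonds change in one stage.

For each new bond you can also ask for its own midpoint. For the bond at the silylated nitrogen, N6-C2 is half changed at 63% of the stretch of the path in which the bonds change. For the bond at the terminal nitrogen, N9-C5 is half changed at 54% of that stretch.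

How high is the top? The computed path has a barrier in electronic energy above the complex of the two partners at B3LYP-D3(BJ)/def2-SVP in the gas phase that comes to 20.6 kcal/mol. A second treatment of the same geometries yields a barrier in electronic energy above the complex of the two partners at ωB97M-V/def2-TZVP//B3LYP-D3(BJ)/def2-SVP in the gas phase that comes to 24.3 kcal/mol.

Now cross over to the product side and look once again at the two ring-closing bonds: at 76% of the stretch of the path in which the bonds change the electronic energy at B3LYP-D3(BJ)/def2-SVP in the gas phase is 12.4 kcal/mol above the complex of the two partners, with N6-C2 at 1.89 Å (bond order 0.64), N9-C5 at 1.70 Å (0.80).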